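`CCCc1ccc[c:8]([C:4](=O)[N:5]=[N+:6]=[N-:3])c1`

Let us read the left side of the board. C8 is a carbon of a benzene ring, and a propyl chain stands on the same ring, with one ring carbon lying between its point of attachment and C8. C8 carries the carbonyl carbon C4, C4 holds its oxygen and N5, and N5 begins a chain of three nitrogens, N5, N6 and N3, with a formal plus charge on N6 and a formal minus charge on N3. Here is the step as drawn: `CCCc1ccc[c:8]([C:4](=O)[N:5]=[N+:6]=[N-:3])c1>>CCCc1ccc[c:8]([N:5]=[C:4]=O)c1.[N:6]#[N:3]`. The step drawn here, read from left to right, is a Curtius rearrangement.

Now we go through the bonds. C8-N5 forms. C8-C4 breaks, and N5-N6 breaks. C4-N5 rises to a double bond, and N6-N3 becomes the triple bond of the nitrogen molecule. The ring carbon C8 thus ends up bonded to N5.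

The saddle point and the minima on both sides were optimised at B3LYP-D3(BJ)/def2-SVP, and every other level here is a single point on those geometries. How high is the barrier at each level? What does each change of level do to it? And what is the reaction energy at each of them? Barriers are counted from the reactant at its lowest located minimum; unless something else is named they are given in electronic energy, in the gas phase, at B3LYP-D3(BJ)/def2-SVP.

We start with the dispersion term. At B3LYP-D3(BJ)/def2-SVP, in electronic energy, the D3(BJ) dispersion term moves the barrier, counted from the reactant at its lowest located minimum, by 0.4 kcal/mol, which counts as about the same. Keeping the geometries, we now take the other levels one at a time. In electronic energy in the gas phase, the change from B3LYP-D3(BJ)/def2-SVP to M06-2X/6-311+G(d,p)//B3LYP-D3(BJ)/def2-SVP lowers the barrier, counted from the reactant at its lowest located minimum, by 6.3 kcal/mol. We write the next line beneath it: in electronic energy in the gas phase, the change from B3LYP-D3(BJ)/def2-SVP to PBE0-D3(BJ)/def2-TZVP//B3LYP-D3(BJ)/def2-SVP lowers the barrier, counted from the reactant at its lowest located minimum, by 1.8 kcal/mol. Under that goes the third line: in electronic energy in the gas phase, the change from B3LYP-D3(BJ)/def2-SVP to ωB97X-D/def2-TZVP//B3LYP-D3(BJ)/def2-SVP lowers the barrier, counted from the reactant at its lowest located minimum, by 4.2 kcal/mol.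

Now we write up the barriers themselves, in the same order of levels, with the level of the geometry at the head. With the saddle point and the minima on both sides kept as optimised at B3LYP-D3(BJ)/def2-SVP, the barrier in electronic energy above the reactant at its lowest located minimum in the gas phase comes to 41.0 kcal/mol at B3LYP-D3(BJ)/def2-SVP, 40.5 kcal/mol at B3LYP/def2-SVP, 34.7 kcal/mol at M06-2X/6-311+G(d,p), 39.2 kcal/mol at PBE0-D3(BJ)/def2-TZVP and 36.7 kcal/mol at ωB97X-D/def2-TZVP.

The remaining column of the board belongs to the right side of the step, `CCCc1cccc(N=C=O)c1` and `N#N`. The step comes with a reaction energy of -43.9 kcal/mol in electronic energy between the separate, relaxed molecules of the two sides at B3LYP-D3(BJ)/def2-SVP in the gas phase. Beside it we write a reaction energy of -47.0 kcal/mol in electronic energy between the separate, relaxed molecules of the two sides at B3LYP/def2-SVP//B3LYP-D3(BJ)/def2-SVP in the gas phase. The next entry is a reaction energy of -53.3 kcal/mol in electronic energy between the separate, relaxed molecules of the two sides at M06-2X/6-311+G(d,p)//B3LYP-D3(BJ)/def2-SVP in the gas phase. The column then takes a reaction energy of -43.7 kcal/mol in electronic energy between the separate, relaxed molecules of the two sides at PBE0-D3(BJ)/def2-TZVP//B3LYP-D3(BJ)/def2-SVP in the gas phase, and it closes with a reaction energy of -50.7 kcal/mol in electronic energy between the separate, relaxed molecules of the two sides at ωB97X-D/def2-TZVP//B3LYP-D3(BJ)/def2-SVP in the gas phase.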